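`N#C[C:7]([CH:3]=[CH2:4])=[CH2:5].C[C:2]([N+](=O)[O-])=[CH2:8]`

Two carbon-carbon single bonds have to be made: C4-C8 forms, joining a terminal methylene carbon of the diene to the methylene carbon of the alkene, and C5-C2 forms, joining the diene's other terminal methylene carbon to the alkene carbon that bears the nitro group. No bond breaks outright. Instead, the three carbon-carbon double bonds of the starting molecules give up their double-bond status: C4-C3 drops to a single bond, C7-C5 drops to a single bond, and C8-C2 drops to a single bond. C3-C7, a single bond in the diene, rises to a double bond. The whole change is written `N#C[C:7]([CH:3]=[CH2:4])=[CH2:5].C[C:2]([N+](=O)[O-])=[CH2:8]>>C[C@:2]1([N+](=O)[O-])[CH2:5][C:7](C#N)=[CH:3][CH2:4][CH2:8]1`.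

The diene is `N#C[C:7]([CH:3]=[CH2:4])=[CH2:5]`, a chain of four carbons running C5, C7, C3, C4. Its two ends, C5 and C4, each carry two hydrogens. The inner carbon C3 carries one hydrogen, and the inner carbon C7 carries the cyano group, which places that group next to the reacting end C5. The alkene is `C[C:2]([N+](=O)[O-])=[CH2:8]`. Its carbon C2 bears both the nitro group and a methyl group, so both substituents sit directly on a reacting atom, whereas C8 is a bare methylene end with two hydrogens. At the transition state, which is endo, the reacting atoms form a ring of six atoms.

The product is `C[C@:2]1([N+](=O)[O-])[CH2:5][C:7](C#N)=[CH:3][CH2:4][CH2:8]1`, a cyclohexene. Its ring runs C2, C5, C7, C3, C4, C8 and back to C2. The cyano group stays on C7, now a ring alkene carbon whose partner is C3. The nitro and methyl groups stay on C2, a ring carbon that carries four different groups and is a stereocentre as drawn. C5 is the single methylene carbon between the carbons bearing the nitro and cyano groups, and C4 and C8 are the adjacent methylene pair on the other side of the ring.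

For this reaction's class there is a card, counted over 43 reactions that we computed ourselves; as drawn, each is a Diels-Alder reaction, and each has a path that joins its two ends; all of them are computed here along the path that puts the dienophile's carbonyl, cyano or nitro group endo (under the diene, towards its two inner carbons) and places the carbon that bears it 1,3 to the diene's substituted carbon on the new ring, and pair a 2-substituted open-chain diene with a 1,1-disubstituted alkene. At ωB97M-V/def2-TZVP//B3LYP-D3(BJ)/def2-SVP in the gas phase, all energies are electronic; a barrier counts from the separated molecules. Eight of ten barriers of the card lie between 14.4 kcal/mol and 19.2 kcal/mol; the median is 16.9 kcal/mol. The card's test on itself: each member is left out in turn and given the median of the others; the mean absolute error is 1.6 kcal/mol, and 63% of the estimates lie within two kcal/mol. The card's estimate for this reaction, made without it, comes to 16.9 kcal/mol. Its calculated barrier is 18.6 kcal/mol. Against the card's middle eight tenths this barrier lies inside the span. At 1.7 kcal/mol too low, the estimate's miss is about as large as the card's mean error of 1.6 kcal/mol. At the saddle point, for C4-C8 the card's middle eight tenths run from 1.98 Å to 2.11 Å, the card's estimate is 2.04 Å, the calculated length 2.16 Å; for C5-C2 the card's middle eight tenths run from 2.44 Å to 2.68 Å, the card's estimate is 2.56 Å, the calculated length 2.41 Å. The saddle point is early, judged by how far the bond changes have come.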